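`Fc1ccccc1C[C:3]#[CH:5].C[S:6][OH:4]`

Where does H4 stand at the transition state: still on O4, or already on C3?

I begin with the drawing: `Fc1ccccc1C[C:3]#[CH:5].C[S:6][OH:4]>>C[S@:6](/[CH:5]=[CH:3]/Cc1ccccc1F)=[O:4]`.

As drawn, from left to right, this step is a syn addition of a sulfenic acid to an alkyne over five centres, giving the vinyl sulfoxide.

Partner A is `[CH:5]#[C:3]Cc1ccccc1F`, which bears C3 and C5, and partner B is `C[S:6][OH:4]`, which bears H4, O4 and S6.

I list the changes. C3-H4 forms. C5-S6 forms. O4-H4 breaks. That makes two bonds forming and one breaking.

Now the neighbours of the reacting atoms. C3 carries the methylene group that leads to the fluorinated ring. C5 is the alkyne terminus and keeps its own hydrogen. S6 carries a methyl group. So sulfur goes to the alkyne terminus, and the hydrogen goes to the inner alkyne carbon.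

Two questions stay open. How far has each bond come at the saddle point? Which partner gives electrons?

I go to the geometry. The optimised structure has 1.47 Å for C3-H4 and 2.35 Å for C5-S6 and 1.15 Å for O4-H4 at the transition state. The breaking bond starts from O4-H4 at 0.98 Å at the reactant end of the path. The forming bond to hydrogen ends with C3-H4 at 1.10 Å at the product end of the path.

Now I need bond orders. The charges are IAO charges and the bond orders are of Wiberg's kind, in the IAO basis, at B3LYP-D3(BJ)/def2-SVP. For H4, I read an O4-H4 bond order of 0.53 at the transition state and a C3-H4 bond order of 0.34.

How do these two bonds move along the path? Along the path O4-H4 and C3-H4 change together, and O4-H4 and C3-H4 are about equally far along at the transition state.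

And the carbon-sulfur bond? C5-S6 stands at 46% of its change in bond order at the transition state.

Where does the saddle point lie overall? On average the three forming and breaking bonds stand at 39% of their change in bond order, and this is an early transition state. The path runs in one stage.

Next, the electrons. The gap from the HOMO of partner A to the LUMO of partner B at B3LYP-D3(BJ)/def2-SVP, 6.8 eV, is larger than the gap from the HOMO of partner B to the LUMO of partner A at B3LYP-D3(BJ)/def2-SVP, 5.5 eV. Partner B has given up 0.17 e of charge at the transition state, and partner A has taken up 0.17 e of charge at the transition state.

That leaves the height of the step and where it ends. Energies are given in electronic energy at B3LYP-D3(BJ)/def2-TZVP//B3LYP-D3(BJ)/def2-SVP in the gas phase and a barrier is counted from the complex of the two partners, unless something else is named. The calculation gives a barrier that comes to 19.5 kcal/mol above the complex of the two partners, in electronic energy at B3LYP-D3(BJ)/def2-TZVP//B3LYP-D3(BJ)/def2-SVP in the gas phase. The path closes with a reaction energy of -25.2 kcal/mol between the minima at the two ends of the path, in electronic energy at B3LYP-D3(BJ)/def2-TZVP//B3LYP-D3(BJ)/def2-SVP in the gas phase.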